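What sits on the reacting atoms in `CC[C:2](=[CH2:7])[CH2:1][S@@:6](C)=[O:4]>>CC[C:2]([CH2:7][O:4][S:6]C)=[CH2:1]`? C2 carries an ethyl group, S6 carries a methyl group and the oxygen O4, and C1 and C7 are both methylene ends. Which bonds have to change? C7-O4 forms and C1-S6 breaks. S6-O4 drops to a single bond, C2-C1 rises to a double bond and C7-C2 drops to a single bond. The reacting atoms form a ring of five atoms at the transition state. As drawn, from left to right, this step is a [2,3]-sigmatropic rearrangement of an allylic sulfoxide or selenoxide (the Mislow-Evans type).

What could be said of the height before any calculation? The forecaster reasoned that the ethyl group on C2 should do little to the barrier. It reasoned that the polar sulfur-oxygen bond should reorganise easily. The forecaster expected a barrier below those of all-carbon shifts. And what of the far side of the step? The forecaster reasoned that the sulfur-oxygen bond of the reactant should be strongly stabilised. It expected a weaker oxygen-sulfur single bond and a carbon-oxygen bond in the product. With the alkene substitution unchanged, the product should lie above the reactant.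

How high is the barrier, then? A height needs a stated footing: the level is ωB97M-V/def2-TZVP//B3LYP-D3(BJ)/def2-SVP in the gas phase, the energies are given in electronic energy and a barrier is counted from the reactant at its lowest located minimum, unless something else is named. The calculation gives a barrier of 29.0 kcal/mol at ωB97M-V/def2-TZVP//B3LYP-D3(BJ)/def2-SVP in the gas phase, in electronic energy, above the reactant at its lowest located minimum. The blind forecast of 26.0 kcal/mol for the barrier in electronic energy above the reactant at its lowest located minimum at ωB97M-V/def2-TZVP//B3LYP-D3(BJ)/def2-SVP in the gas phase was 3.0 kcal/mol too low.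

But which energy is meant? Zero-point energy is the vibrational energy that a molecule keeps even in its lowest vibrational state. Adding it brings a barrier of 28.0 kcal/mol at ωB97M-V/def2-TZVP//B3LYP-D3(BJ)/def2-SVP in the gas phase, in electronic energy with zero-point energy, above the reactant at its lowest located minimum. Enthalpy comes next, with a barrier of 27.7 kcal/mol at ωB97M-V/def2-TZVP//B3LYP-D3(BJ)/def2-SVP in the gas phase, in enthalpy, above the reactant at its lowest located minimum. Free energy then brings a barrier of 28.4 kcal/mol at ωB97M-V/def2-TZVP//B3LYP-D3(BJ)/def2-SVP in the gas phase, in free energy (harmonic, 1 atm), above the reactant at its lowest located minimum. The treatment of the low modes enters in a barrier of 28.1 kcal/mol at ωB97M-V/def2-TZVP//B3LYP-D3(BJ)/def2-SVP in the gas phase, in free energy (low modes after Grimme, 1 atm), above the reactant at its lowest located minimum. The standard state enters in a barrier of 28.4 kcal/mol at ωB97M-V/def2-TZVP//B3LYP-D3(BJ)/def2-SVP in the gas phase, in free energy (harmonic, 1 M), above the reactant at its lowest located minimum. With both changes in place, the figure is a barrier of 28.1 kcal/mol at ωB97M-V/def2-TZVP//B3LYP-D3(BJ)/def2-SVP in the gas phase, in free energy (low modes after Grimme, 1 M), above the reactant at its lowest located minimum. The same question can be put to the level of the geometries. There, at B3LYP-D3(BJ)/def2-SVP in the gas phase, enthalpy in place of electronic energy lowers the barrier, counted from the reactant at its lowest located minimum, by 1.3 kcal/mol. For free energy, at B3LYP-D3(BJ)/def2-SVP in the gas phase, free energy (harmonic, 1 atm) in place of electronic energy moves the barrier, counted from the reactant at its lowest located minimum, by 0.6 kcal/mol: the two values count as about the same.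

What do other levels say on the same structures? On the geometries optimised at B3LYP-D3(BJ)/def2-SVP, the saddle point's and those of the minima on both sides, the barrier in electronic energy above the reactant at its lowest located minimum in the gas phase comes to 15.9 kcal/mol at B3LYP-D3(BJ)/def2-SVP, 17.9 kcal/mol at B3LYP-D3(BJ)/6-31G(d), 24.6 kcal/mol at ωB97X-D/6-311+G(d,p), 22.5 kcal/mol at ωB97X-D/def2-SVP and 29.0 kcal/mol at ωB97M-V/def2-TZVP. Each can be set against the level of the geometries. In electronic energy in the gas phase, the change from B3LYP-D3(BJ)/def2-SVP to B3LYP-D3(BJ)/6-31G(d)//B3LYP-D3(BJ)/def2-SVP raises the barrier, counted from the reactant at its lowest located minimum, by 2.0 kcal/mol. In electronic energy in the gas phase, the change from B3LYP-D3(BJ)/def2-SVP to ωB97X-D/def2-SVP//B3LYP-D3(BJ)/def2-SVP raises the barrier, counted from the reactant at its lowest located minimum, by 6.6 kcal/mol. In electronic energy in the gas phase, the change from B3LYP-D3(BJ)/def2-SVP to ωB97X-D/6-311+G(d,p)//B3LYP-D3(BJ)/def2-SVP raises the barrier, counted from the reactant at its lowest located minimum, by 8.7 kcal/mol.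

Where does the step lead? The step has a 1.6 kcal/mol reaction energy at ωB97M-V/def2-TZVP//B3LYP-D3(BJ)/def2-SVP in the gas phase, in electronic energy, between the minima at the two ends of the path. It also shows a -10.0 kcal/mol reaction energy at B3LYP-D3(BJ)/def2-SVP in the gas phase, in electronic energy, between the minima at the two ends of the path. It carries a 2.9 kcal/mol reaction energy at ωB97M-V/def2-TZVP//B3LYP-D3(BJ)/def2-SVP in the gas phase, in electronic energy, between the reactant and the product, each at its lowest located minimum. The blind forecast of 7.0 kcal/mol for the reaction energy in electronic energy between the reactant and the product, each at its lowest located minimum at ωB97M-V/def2-TZVP//B3LYP-D3(BJ)/def2-SVP in the gas phase was 4.1 kcal/mol too high.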